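Which bonds have to be made and broken to get from one side to the other of `CC(=O)OC[C:8](=[O:6])[CH2:5][Si:9](C)(C)C>>CC(=O)OC[C:8]([O:6][Si:9](C)(C)C)=[CH2:5]`?

Si9-O6 is the new bond on the product side, and Si9-C5 is the bond that is gone. The step drawn here, read from left to right, is a 1,3-shift of a silyl group from carbon to oxygen.

On the left stands a ketone, in which O6 is doubly bonded to C8 and C8 has two carbon neighbours. One of them is C5, a methylene carbon whose remaining bond goes to Si9. The other is a methylene carbon that carries an acetate group through the ester oxygen. Si9 bears three methyl groups, and with them it is a trimethylsilyl group. On the right stands a silyl enol ether, an isomer of the ketone. O6 now has two single bonds, one to C8 and one to Si9. C8-O6 drops to a single bond, and C5-C8 rises to a double bond. C5 is now a terminal methylene carbon, with two hydrogens and C8 as its one heavy neighbour. C8 is bonded to C5, to O6 and to the acetate-bearing methylene carbon. The atoms C5, C8 and O6 make up a three-atom chain, and Si9 passes from one end of it to the other.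

By reaction energy is meant the difference between the reactant and the product, each at its lowest located minimum; all energies are electronic energies in the gas phase; only the level of the energy changes: the geometries are those of B3LYP-D3(BJ)/def2-SVP. This step's reaction energy reads -5.2 kcal/mol at B3LYP-D3(BJ)/def2-SVP and -7.3 kcal/mol at ωB97M-V/def2-TZVP: a shift of -2.1 kcal/mol. Among the 203 steps counted for this class, the median shift is -1.8 kcal/mol and eight of ten fall between -2.6 kcal/mol and -0.4 kcal/mol; this step is among those counted and lies inside that span. Given a further step of the class, take 1.8 kcal/mol off its reaction energy at B3LYP-D3(BJ)/def2-SVP to estimate the one at ωB97M-V/def2-TZVP; the margin is 1.4 kcal/mol (how far the span above reaches from its median); what the margin covers is the shift's spread among the counted steps, not the error of either level. Applied to this step, the rule turns -5.2 kcal/mol into -7.0 kcal/mol (less 1.8 kcal/mol); at ωB97M-V/def2-TZVP the calculation gives -7.3 kcal/mol, 0.3 kcal/mol away, inside the margin.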